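`CC(C)[C:4](=O)[CH2:5][C:1](=O)[CH3:7]`

The reactant carries two carbonyl groups on a single methylene carbon, C5. On one side of C5 stands C4, which bears an oxygen and an isopropyl group; on the other stands C1, which bears an oxygen and the methyl carbon C7. The step under discussion is `CC(C)[C:4](=O)[CH2:5][C:1](=O)[CH3:7]>>CC(C)[C:4](=O)[CH3:7].O=[C:1]=[CH2:5]`.

Reading the two sides of this equation against each other, one sees that C7 has changed its partner: it is joined to C1 on the left and to C4 on the right, so C7-C4 is a new bond and C7-C1 is lost. C5-C4 breaks as well, and this separates the ketone `[CH3:7][C:4](=O)C(C)C` from the fragment `[CH2:5]=[C:1]=O`. C5-C1 rises to a double bond, and the oxygen on C1 stays where it is, so that fragment has C5, C1 and that oxygen in a row. Hydrogen plays no part in the drawn change: C7 keeps its three hydrogens and C5 keeps its two. The isopropyl group and the two oxygens remain on their carbons in the equation, and none of their bonds stands among those that change. The reacting atoms C7, C4, C5 and C1 form a ring of four atoms at the transition state.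

For what follows, the charges are IAO charges and the bond orders are of Wiberg's kind, in the IAO basis. Likewise, unless something else is named, an energy here is an electronic energy at B3LYP-D3(BJ)/def2-SVP in the gas phase, and a barrier is counted from the minimum at the reactant end of the path. The path runs in one stage.

Where does the transition state lie? The transition state lies at 49% of the stretch of the path in which the bonds change, and judged by how far the bond changes have come, the transition state is central. The atoms to watch there are C7 and C4, along with C5: 49% into the stretch of the path in which the bonds change, the electronic energy at B3LYP-D3(BJ)/def2-SVP in the gas phase stands at 88.4 kcal/mol above the minimum at the reactant end of the path; C7-C4 is 1.92 Å long (bond order 0.56), C5-C4 is 1.72 Å long (0.67), C7-C1 is 2.24 Å long (0.24).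

How high does the climb go? The calculation gives a barrier of 88.4 kcal/mol in electronic energy above the minimum at the reactant end of the path at B3LYP-D3(BJ)/def2-SVP in the gas phase, alongside a barrier of 89.8 kcal/mol in electronic energy above the minimum at the reactant end of the path at ωB97M-V/def2-TZVP//B3LYP-D3(BJ)/def2-SVP in the gas phase.

Do the two bonds that break change together, or one after the other? Along the path C5-C4 lags behind C7-C1. The bond to follow next is C5-C4: 75% into the stretch of the path in which the bonds change, the electronic energy at B3LYP-D3(BJ)/def2-SVP in the gas phase stands at 65.0 kcal/mol above the minimum at the reactant end of the path; C7-C4 is 1.65 Å long (bond order 0.91), C5-C4 is 1.96 Å long (0.33), C7-C1 is 2.46 Å long (0.02). The point at 75% of that stretch is not the path's end: its energy stands 42.1 kcal/mol above the minimum at the product end of the path. The step comes out with a reaction energy of 22.9 kcal/mol in electronic energy between the minima at the two ends of the path at B3LYP-D3(BJ)/def2-SVP in the gas phase.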